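Let us put the step on the board: `COC(=O)[C:8](/[CH:3]=[CH:1]/COC[CH:9]=[CH2:7])=[CH2:4]>>COC(=O)[C:8]1=[CH:3][C@@H:1]2COC[C@H:9]2[CH2:7][CH2:4]1`. We start on the left side. C8 carries the ester group and is double-bonded to the methylene end C4. C8 is also joined to C3, and C3 is double-bonded to C1. From C1 a tether runs through a methylene group, an oxygen atom and a second methylene group to C9, and C9 is double-bonded to the end carbon C7.

As drawn, from left to right, this step is an intramolecular Diels-Alder reaction.

Now we compare the two sides. C1-C9 and C4-C7 are the two new bonds. C3-C8 rises to a double bond, while C1-C3, C8-C4 and C9-C7 each drop to a single bond. The product is drawn with a six-membered carbocycle fused to a five-membered ring that holds the oxygen atom. The optimised saddle point has the trans shape: the two rings meet at a reacting carbon-carbon bond, and the ring fusion there is trans.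

So we have three questions on the board. How high is the barrier of this one saddle point? From where do we count it? How does the number respond when the geometries stay put and the level of theory changes?

Before we quote an energy, we fix the convention: what follows is electronic energy at ωB97M-V/def2-TZVP on geometries from B3LYP-D3(BJ)/def2-SVP in the gas phase, with each barrier counted from the reactant at its lowest located minimum, wherever nothing else is named. For this saddle point the calculation gives a 22.8 kcal/mol barrier at ωB97M-V/def2-TZVP//B3LYP-D3(BJ)/def2-SVP in the gas phase, in electronic energy, above the reactant at its lowest located minimum.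

What happens if we count from where the path itself begins? The same saddle point then carries a 20.1 kcal/mol barrier at ωB97M-V/def2-TZVP//B3LYP-D3(BJ)/def2-SVP in the gas phase, in electronic energy, above the minimum at the reactant end of the path.

Next we keep every structure in place and change only the method. With the saddle point and the minima on both sides kept as optimised at B3LYP-D3(BJ)/def2-SVP, the barrier in electronic energy above the reactant at its lowest located minimum in the gas phase comes to 19.2 kcal/mol at B3LYP-D3(BJ)/def2-SVP, 23.2 kcal/mol at B3LYP/6-31G(d), 22.9 kcal/mol at M06-2X/def2-TZVP, 23.5 kcal/mol at ωB97X-D/def2-TZVP and 22.8 kcal/mol at ωB97M-V/def2-TZVP.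

We can also take these one at a time against the level that supplied the geometries. From B3LYP-D3(BJ)/def2-SVP to B3LYP/6-31G(d)//B3LYP-D3(BJ)/def2-SVP the barrier, counted from the reactant at its lowest located minimum, rises by 4.0 kcal/mol; both barriers are in electronic energy in the gas phase. Next, from B3LYP-D3(BJ)/def2-SVP to M06-2X/def2-TZVP//B3LYP-D3(BJ)/def2-SVP the barrier, counted from the reactant at its lowest located minimum, rises by 3.7 kcal/mol; both barriers are in electronic energy in the gas phase. Then, from B3LYP-D3(BJ)/def2-SVP to ωB97X-D/def2-TZVP//B3LYP-D3(BJ)/def2-SVP the barrier, counted from the reactant at its lowest located minimum, rises by 4.3 kcal/mol; both barriers are in electronic energy in the gas phase.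

Where does the step lead? The step shows a reaction energy of -40.3 kcal/mol at B3LYP-D3(BJ)/def2-SVP in the gas phase, in electronic energy, between the minima at the two ends of the path. It also shows a reaction energy of -42.8 kcal/mol at ωB97M-V/def2-TZVP//B3LYP-D3(BJ)/def2-SVP in the gas phase, in electronic energy, between the minima at the two ends of the path.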